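A forecaster working from structures alone could see the two reactants, the bonds that change and the setting of the calculation; no computed number was in view. The step is drawn as `C[C:9](C)=[C:2]1[CH:5][C@@H](CCCCCCC)OC1=O.C([CH:3]=[CH2:8])(=O)OC>>[C@@H:5]1([CH2:8][CH:3]C(OC)=O)[C@H](OC(=O)[C:2]1=[C:9](C)C)CCCCCCC`. What happens here is an attack of a carbon radical on an alkene that carries an acceptor group.

The substrate contains a five-membered lactone ring made up of the ring oxygen, the carbonyl carbon, C2, C5 and a carbon bearing a heptyl chain. C2 carries an exocyclic double bond to C9, and C9 bears two methyl groups. C5 is the radical carbon as drawn. In the methyl acrylate, C8 is the terminal methylene carbon of the double bond and C3 bears the ester group. The one new bond is C5-C8. In the product, C8-C3 is drawn as a single bond and the radical is drawn on C3 beside the ester group.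

The forecaster thought that the radical at C5 should be strongly delocalised. It reasoned that spin should be shared onto C9 through the C2-C9 double bond, so attack at C5 would give up much of that stabilisation. The lactone carbonyl on C2 was thought to add little stabilisation and to make the radical only modestly electrophilic. The forecaster inferred that polar help from the acrylate would be weak, while it judged that donation from the alkyl groups on C9 should leave a small benefit. The forecaster reasoned that a stabilised radical should add only mildly exothermically, so the transition state should lie relatively late. It expected a forming C5-C8 bond slightly shorter than that of a reactive radical. The forecaster assumed that bringing the partners together would pay most of the entropy cost before the barrier, and that part of their weak dispersion binding would have to be given up.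

The scale is gas-phase free energy (Grimme's treatment of low modes, at 298 K and 1 atm), from the complex of both partners. The source of coordinates and energies is OrbMol v2, a neural network potential.

For this step the calculation arrives at a 15.6 kcal/mol barrier. The blind forecast of 14.5 kcal/mol for the barrier lies 1.1 kcal/mol under the calculated value. The energy balance of the step comes to a -5.9 kcal/mol reaction energy between the path's two minima. Just one starting conformer and arrangement of the partners was followed.

The geometries come next. For the alkene and the ring radical, the optimised structures give C8-C3 of length 1.32 Å at the path's start, a C2-C5 distance of 1.37 Å at the path's reactant end and a C2-C9 distance of 1.39 Å at the start of the path. The next picture has a C8-C3 distance of 1.37 Å in the transition structure, a C2-C5 distance of 1.43 Å at the saddle point and a C2-C9 distance of 1.36 Å at the saddle point. The third picture has C8-C3 at 1.48 Å at the end of the path, a C2-C5 distance of 1.50 Å at the path's product end and a C2-C9 distance of 1.34 Å at the path's product end. The bond between the two partners appears with C5-C8 measuring 1.55 Å at the end of the path and a C5-C8 distance of 2.14 Å in the transition structure. The forecast of 2.24 Å for C5-C8 is 0.10 Å longer than the calculated value. The potential approximates ωB97M-V/def2-TZVPD.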